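In `C/[N:1]=[C:3](/C)[CH:6](N)[N:4](C)N>>C[N:1]1[C:3](C)([N:4](C)N)[CH:6]1N`, a methyl group sits on N1 and another methyl group sits on C3.

The steps of its class are taken from two public data sets and computed anew: those in which the same pattern of bonds between the same elements forms, breaks and changes in order.

Between N1 and C3 runs the double bond of an imine. N1 has two neighbours as drawn, C3 and its methyl group. C3 has three: N1, its methyl group and C6. C6 is the carbon next to the imine carbon, and it is the busiest atom in the molecule as drawn. It carries one hydrogen, an amino group and N4, and with C3 that makes four different neighbours; the drawing gives this centre no stereo mark. N4 carries a methyl group and an amino group of its own, joined through a nitrogen-nitrogen bond. The reactant therefore holds four nitrogens in all. Two of them, N1 and N4, are reacting atoms. The amino nitrogen on C6 and the amino nitrogen on N4 keep the bonds they have.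

Now the changes, read from the two drawings. C6-N4 breaks, so N4 leaves C6 and takes its methyl and amino groups with it. N4-C3 forms, which puts that nitrogen on the imine carbon. C6-N1 forms, and C3-N1 drops to a single bond. Two bonds form and one breaks in this one step. At the saddle point the reacting atoms N1, C3, N4 and C6 form a ring of four atoms.

New in the product is a three-membered ring of N1, C3 and C6, an aziridine. C3 now bears N4 beside its methyl group.

Both barriers are electronic energies in the gas phase, counted from the minimum at the reactant end of the path, on geometries from B3LYP-D3(BJ)/def2-SVP.

At B3LYP/def2-SVP this step's barrier is 65.3 kcal/mol, at B3LYP-D3(BJ)/def2-SVP 65.5 kcal/mol: a move by +0.2 kcal/mol.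

In its class, 101 steps computed alike, the same change comes to -0.6 kcal/mol in the median and to between -1.7 kcal/mol and +0.2 kcal/mol in eight of ten: this step lies at the upper edge of that span.

Add the class's median to a barrier at B3LYP/def2-SVP: in eight of ten or more of these steps the sum lay within 1.1 kcal/mol of the barrier at B3LYP-D3(BJ)/def2-SVP; on a next step of the class allow for as much.

On this step itself 65.3 kcal/mol with the median added gives 64.7 kcal/mol, 0.8 kcal/mol from the 65.5 kcal/mol at B3LYP-D3(BJ)/def2-SVP: within that allowance; without the median added the miss is 0.2 kcal/mol; this step is one of the 101 steps counted.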